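`O(c1cc(O[CH2:2][C@@H:8]2[CH2:9][CH2:5][C@H:7]([CH2:1][CH2:3]2)/[C:4](N)=[N:6]\[H])cc(C)c1)S(c1ccccc1Cl)(=O)=O`

Look first at the carbon ring, C1, C3, C8, C9, C5 and C7, for that ring is what moves in this molecule.

`O(c1cc(O[CH2:2][C@@H:8]2[CH2:9][CH2:5][C@H:7]([CH2:1][CH2:3]2)/[C:4](N)=[N:6]\[H])cc(C)c1)S(c1ccccc1Cl)(=O)=O`

No bond forms or breaks: this is a cyclohexane ring moving out of its chair. C7 carries the amidine carbon C4, and across the ring C8 carries the methylene C2, which leads through an ether oxygen to a methylated aryl ring and on, through a sulfonate ester, to a chlorophenyl group. In the chair, C2 on C8 is equatorial and C4 on C7 is equatorial. The source of both energies and geometries is OrbMol v2, which is a neural network potential.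

Before seeing any calculation, the forecaster judged the starting chair a deep minimum, with no axial crowding and nothing strained enough to help the ring on its way. Leaving it meant flattening part of the ring and eclipsing the bonds around C1, C3, C5 and C9, and the forecaster put that cost at essentially the price paid by the parent ring. The methylene C2 was taken to follow passively, its bulk lying far out, while the amidine carbon C4 was thought able to rotate away from the ring hydrogens, for only a small net effect. In the twist-boat, the forecaster placed the trans pair in outward positions, free of any flagpole contact, and held the end form about as far above the chair as in the unsubstituted ring, perhaps a little further for minor gauche-like contacts. The long sulfonate arm could fold back and the amidine hydrogens could seek an acceptor, but the forecaster reasoned that the trans geometry kept those ends apart and granted no real stabilisation.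

Here is what the calculation gave. A chair lies at the start and a twist-boat at the end. The potential was trained to match ωB97M-V with def2-TZVPD. A turn about C7-C4 comes with the motion. At the saddle point the ring's puckering amplitude comes to 0.59 Å; it is 0.57 Å in the chair and 0.77 Å in the twist-boat. Counting starts at the starting minimum, with gas-phase electronic energy. The path crosses a saddle point 10.6 kcal/mol above the start. The path was traced from one initial conformer. On the barrier the forecaster offered 10.8 kcal/mol, which is 0.2 kcal/mol too high. The second minimum sits 4.0 kcal/mol above the first. The ring also has a return barrier of 6.6 kcal/mol. The guess of 5.8 kcal/mol for the end minus the start turned out 1.8 kcal/mol too high. Other ways out of this chair, and the other chair, were not computed.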